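Question: how does the ring closure `C/[N+:6]([CH2-:3])=[CH:5]/C#N.CN(C)[CH:4]=[CH2:7]>>CN(C)[C@@H:4]1[CH2:3][N:6](C)[C@@H:5](C#N)[CH2:7]1` proceed, what does its transition state look like, and how high is its barrier?

Start from the drawn structures. Partner A is `[CH2-:3]/[N+:6](C)=[CH:5]\C#N`, which bears C3, C5 and N6, and partner B is `[CH2:7]=[CH:4]N(C)C`, which bears C4 and C7. In partner A the positively charged N6 carries a methyl group and sits between two carbon ends: C3 is a bare methylene with the formal negative charge, and C5 carries a cyano group. In partner B the alkene carbon C4 carries the dimethylamino group, and C7 is an unsubstituted methylene. Two new bonds are needed, C5-C7 forms and C3-C4 forms, and the result is the five-membered ring of `CN(C)[C@H:4]1[CH2:7][C@H:5](C#N)[N:6](C)[CH2:3]1`. The C7-C4 and C5-N6 links drop to single bonds on the way.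

What would one anticipate from these groups alone? The forecaster reasoned that the cyano group pulls electron density out of the ylide and makes C5 its most electrophilic site, but this choice of site is probably mistaken, since the cyano group stabilises negative charge on C5 and should leave C3 the more electrophilic end. It reasoned that the lone pair of the dimethylamino nitrogen pushes density onto C7 and makes that carbon the nucleophilic end of the enamine. The pairing of C7 with C5 was therefore expected to run ahead at the transition state, with C3-C4 trailing as the longer contact. On the same view of the ylide, the forecaster took C3 to be nucleophilic and thought that C4 would accept it poorly. For the barrier, the forecaster assumed a low enthalpic part from the polarised pairing, and it expected an entropic cost for joining two molecules on top of that.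

Now the endo transition state itself. The optimised structure has lengths of 2.32 Å for C5-C7 and 2.32 Å for C3-C4 at the transition state. On the cyano side, the forecast of 2.15 Å for C5-C7 is 0.17 Å shorter than the calculated value. For the other contact, the forecast of 2.45 Å for C3-C4 is 0.13 Å longer than the calculated value and counts as a hit. How far has each bond come? Here charges are IAO charges and bond orders are Wiberg bond orders in the IAO basis, at B3LYP-D3(BJ)/def2-SVP. By that yardstick the bond order of C5-C7 at the transition state, 0.34, and that of C3-C4, 0.35, are about the same. The blind forecast that C5-C7 would be further along than C3-C4 at the transition state does not hold: at the transition state, C3-C4 and C5-C7 are about equally far along. Following the path beyond the saddle point, along the path C3-C4 and C5-C7 change together, and the path runs in one stage.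

Which way do electrons flow between the partners? The frontier orbitals speak to this: the gap from the HOMO of partner A to the LUMO of partner B at B3LYP-D3(BJ)/def2-SVP, 6.3 eV, is larger than the gap from the HOMO of partner B to the LUMO of partner A at B3LYP-D3(BJ)/def2-SVP, 3.9 eV.

Finally the height of the climb. For the energies, what follows is free energy (harmonic, 1 M) at ωB97M-V/def2-TZVP on geometries from B3LYP-D3(BJ)/def2-SVP in the gas phase wherever nothing else is named, with each barrier counted from the separated molecules. The calculation finds a barrier in free energy (harmonic, 1 M) above the separated molecules at ωB97M-V/def2-TZVP//B3LYP-D3(BJ)/def2-SVP in the gas phase that comes to 23.2 kcal/mol. Set against this number, the blind forecast of 17.0 kcal/mol for the barrier in free energy (harmonic, 1 M) above the separated molecules at ωB97M-V/def2-TZVP//B3LYP-D3(BJ)/def2-SVP in the gas phase lies 6.2 kcal/mol under the calculated value. The step ends with a reaction energy of -40.9 kcal/mol in free energy (harmonic, 1 M) between the separate, relaxed molecules of the two sides at ωB97M-V/def2-TZVP//B3LYP-D3(BJ)/def2-SVP in the gas phase.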